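In `CC(C)O[C@H:7]1[CH:1]=[CH:2][S:8]1>>CC(C)O/[CH:7]=[CH:1]/[CH:2]=[S:8]`, an isopropoxy group sits on C7 through its oxygen, C7 also carries one hydrogen, and it is a drawn stereocentre. The step drawn here, read from left to right, is a four-electron ring opening of a 2H-thiete. The reactant `CC(C)O[C@H:7]1[CH:1]=[CH:2][S:8]1` is a four-membered ring of C7, C1, C2 and S8, with a double bond between C1 and C2. Each of C1 and C2 bears one hydrogen, and S8 bears no group. The product `CC(C)O/[CH:7]=[CH:1]/[CH:2]=[S:8]` is an open chain, with sulfur at one end and the isopropoxy oxygen on the carbon at the other. S8-C7 breaks. S8-C2 rises to a double bond, C1-C7 rises to a double bond, and C2-C1 drops to a single bond. The double bond C1-C7 of the product is drawn trans, with the isopropoxy oxygen and C2 on opposite sides. The zero of every barrier is the reactant at its lowest located minimum; nothing was optimised in a solvent model: the gas-phase geometries are kept, and the energy in such a model is computed on them as they are; every barrier here is an electronic energy at B3LYP-D3(BJ)/def2-SVP. The barrier of this step is 6.6 kcal/mol in the gas phase, 5.4 kcal/mol in a conductor-like polarizable continuum model of toluene: a change of -1.2 kcal/mol. Taking the 106 counted steps of the class together, the median of the shifts is -0.6 kcal/mol, and -1.1 kcal/mol to -0.1 kcal/mol is the span of eight in ten; this step, itself counted, lies below that span. Where a further step of this class comes in, the class's rule gives that step's barrier in the conductor-like model of toluene as the one in the gas phase less 0.6 kcal/mol; the margin that goes with the estimate is 0.5 kcal/mol (so far does the span reach from its median); such a margin leaves the continuum model's own error aside; the margin of this class is larger than half of its median shift (0.5 kcal/mol against 0.6 kcal/mol): in eight of ten counted steps the barrier shifts the same way, by -1.1 kcal/mol at one end and -0.1 kcal/mol at the other, so the class gives the direction and not the size. With this step's own numbers the rule reads 6.6 kcal/mol less 0.6 kcal/mol, or 6.0 kcal/mol, beside 5.4 kcal/mol computed in the conductor-like model of toluene, and that leaves 0.6 kcal/mol, outside the margin; with nothing taken off the gap would be 1.2 kcal/mol.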